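What sits on the reacting atoms? The drawing answers that: `FC(F)[CH2:1][OH:9].Fc1cccc([N:2]=[CH2:6])c1>>FC(F)[CH:1]=[O:9].Fc1cccc([NH:2][CH3:6])c1`. On the left, C1 carries a difluoromethyl group, the hydroxyl oxygen O9 and two hydrogens, H1 among them, and O9 carries H9. In the partner, C6 is a methylene end doubly bonded to N2, and N2 carries a meta-fluorophenyl ring.

Which bonds have to change? H1-C6 and H9-N2 form, while H1-C1 and O9-H9 break. C1-O9 rises to a double bond, and C6-N2 drops to a single bond.

The step drawn here, read from left to right, is an uncatalysed transfer of two hydrogens from an alcohol to an imine.

The forecaster reasoned that the difluoromethyl group would make the departing hydride poorer. It reasoned that the same group would destabilize the aldehyde, and that both effects would raise the barrier. The forecaster judged that the open methylene end and the meta-fluorophenyl group would help the hydride step. The forecaster reasoned that hydrogenating the carbon-nitrogen double bond would gain somewhat more than dehydrogenating the alcohol would cost. The forecaster concluded that the step would be exothermic after the aldehyde penalty, and that the barrier would be high.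

How high is the saddle point, and high in what sense? A convention has to come first: unless something else is named, barriers are counted from the separated molecules and given in electronic energy, in the gas phase, at ωB97M-V/def2-TZVP//B3LYP-D3(BJ)/def2-SVP. On that footing the calculation finds a barrier of 28.2 kcal/mol in electronic energy above the separated molecules at ωB97M-V/def2-TZVP//B3LYP-D3(BJ)/def2-SVP in the gas phase. The blind forecast of 34.0 kcal/mol for the barrier in electronic energy above the separated molecules at ωB97M-V/def2-TZVP//B3LYP-D3(BJ)/def2-SVP in the gas phase proved 5.8 kcal/mol too high.

What does a bare electronic energy leave out? Zero-point energy is the vibrational energy that a molecule keeps even at absolute zero. With that term included, the saddle point stands at a barrier of 26.3 kcal/mol in electronic energy with zero-point energy above the separated molecules at ωB97M-V/def2-TZVP//B3LYP-D3(BJ)/def2-SVP in the gas phase. Enthalpy brings a barrier of 25.6 kcal/mol in enthalpy above the separated molecules at ωB97M-V/def2-TZVP//B3LYP-D3(BJ)/def2-SVP in the gas phase. Free energy brings a barrier of 38.9 kcal/mol in free energy (harmonic, 1 atm) above the separated molecules at ωB97M-V/def2-TZVP//B3LYP-D3(BJ)/def2-SVP in the gas phase. The treatment of the low modes then gives a barrier of 40.1 kcal/mol in free energy (low modes after Grimme, 1 atm) above the separated molecules at ωB97M-V/def2-TZVP//B3LYP-D3(BJ)/def2-SVP in the gas phase. The choice of standard state leaves two further entries, a barrier of 37.0 kcal/mol in free energy (harmonic, 1 M) above the separated molecules at ωB97M-V/def2-TZVP//B3LYP-D3(BJ)/def2-SVP in the gas phase and a barrier of 38.2 kcal/mol in free energy (low modes after Grimme, 1 M) above the separated molecules at ωB97M-V/def2-TZVP//B3LYP-D3(BJ)/def2-SVP in the gas phase.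

Does the figure depend on the method, with the structures left as they are? With the saddle point and the minima on both sides kept as optimised at B3LYP-D3(BJ)/def2-SVP, the barrier in electronic energy above the separated molecules in the gas phase comes to 15.9 kcal/mol at B3LYP-D3(BJ)/def2-SVP, 20.6 kcal/mol at PBE0-D3(BJ)/def2-TZVP, 26.3 kcal/mol at ωB97X-D/def2-TZVP and 28.2 kcal/mol at ωB97M-V/def2-TZVP. How far does each method stand from the one that made the geometry? Set against B3LYP-D3(BJ)/def2-SVP, PBE0-D3(BJ)/def2-TZVP//B3LYP-D3(BJ)/def2-SVP raises the barrier, counted from the separated molecules, by 4.7 kcal/mol; both barriers are in electronic energy in the gas phase. Set against B3LYP-D3(BJ)/def2-SVP, ωB97X-D/def2-TZVP//B3LYP-D3(BJ)/def2-SVP raises the barrier, counted from the separated molecules, by 10.4 kcal/mol; both barriers are in electronic energy in the gas phase.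

What happens once a continuum surrounds the molecules? Going from the gas phase to the SMD (solvation model based on density) continuum model of acetonitrile at B3LYP-D3(BJ)/def2-SVP, in electronic energy, moves the barrier, counted from the separated molecules, by 0.4 kcal/mol: the two values count as about the same. Going from the gas phase to a conductor-like polarizable continuum model of toluene at B3LYP-D3(BJ)/def2-SVP, in electronic energy, moves the barrier, counted from the separated molecules, by 0.7 kcal/mol: the two values count as about the same. Going from the gas phase to the SMD (solvation model based on density) continuum model of toluene at B3LYP-D3(BJ)/def2-SVP, in electronic energy, moves the barrier, counted from the separated molecules, by 0.3 kcal/mol: the two values count as about the same.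

Where does the step lead? It yields a reaction energy that comes to -3.8 kcal/mol in electronic energy between the separate, relaxed molecules of the two sides at ωB97M-V/def2-TZVP//B3LYP-D3(BJ)/def2-SVP in the gas phase. The blind forecast of -4.0 kcal/mol for the reaction energy in electronic energy between the separate, relaxed molecules of the two sides at ωB97M-V/def2-TZVP//B3LYP-D3(BJ)/def2-SVP in the gas phase proved 0.2 kcal/mol too low, which counts as a hit. The path shows a reaction energy that comes to 1.4 kcal/mol in electronic energy between the minima at the two ends of the path at ωB97M-V/def2-TZVP//B3LYP-D3(BJ)/def2-SVP in the gas phase. It also shows a reaction energy that comes to 1.1 kcal/mol in electronic energy between the minima at the two ends of the path at B3LYP-D3(BJ)/def2-SVP in the gas phase.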